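`c1ccc(CNC([N:3]2[CH2:5][CH2:4][N:7]([c:6]3c4-c(ncn4)nc[nH:2]3)[CH2:8][CH2:1]2)=S)cc1`

Every bond survives the step: the thiocarbonyl group with its benzylamino arm stays on N3, and the fused heteroaromatic rings stay attached through C6 to N7. The molecule is `c1ccc(CNC([N:3]2[CH2:5][CH2:4][N:7]([c:6]3c4-c(ncn4)nc[nH:2]3)[CH2:8][CH2:1]2)=S)cc1`. Its moving part is the ring C5-C4-N7-C8-C1-N3, which closes through the bond N3-C5 and places N3 and N7 opposite each other. The motion is a piperazine ring passing out of its chair. The ring carbons form two bridges between these nitrogens, C1-C8 and C4-C5. The energies and geometries were obtained with OrbMol v2, a neural network potential.

The forecaster first read both ring nitrogens as unlike ordinary pyramidal amines: N3, bearing the thiocarbonyl group, was taken as strongly delocalised and almost planar, and N7, bonded to the electron-poor C6, as flattened too, though not as fully as N3. Flat nitrogens, the reasoning ran, have fewer eclipsing partners and soften the torsions around them, which pointed to a barrier somewhat below that of the all-carbon ring. Against this, the forecaster weighed the need to keep conjugation at both nitrogens while the transition state forced the bridges C1-C8 and C4-C5 toward eclipsing. The partial double-bond character at N3 was judged to resist pyramidalisation, leaving that atom little room to relieve strain. In the twist-boat, the thiocarbonyl and heteroaryl groups seemed to lose little, and their strain against the neighbouring methylenes might ease, which made the product look a bit less unfavourable than the carbocyclic twist form. The benzyl arm and the hydrogen on N2 were dismissed as remote, and the forecast settled on a barrier just under the carbocyclic value and an uphill step.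

The ring sets out as a chair and ends as a twist-boat. Numbers mean gas-phase electronic energy, measured from the first minimum, unless noted. The step crosses a barrier of 2.6 kcal/mol in electronic energy. The barrier comes from a single starting conformer. For the barrier in electronic energy the forecast was 9.5 kcal/mol, 6.9 kcal/mol too high. The calculation also gives 5.2 kcal/mol in electronic energy for the reverse step and 3.9 kcal/mol as the free energy of activation at 298 K (low modes after Grimme). The potential aims to copy ωB97M-V/def2-TZVPD. Counted from the start, the final form is 2.6 kcal/mol lower in electronic energy. The guess for end minus start in electronic energy, 5.0 kcal/mol, turned out 7.6 kcal/mol too high. In free energy at 298 K, end minus start is -1.6 kcal/mol. At the saddle point the total pucker of the ring comes to 0.61 Å; it is 0.55 Å in the chair and 0.73 Å in the twist-boat. The total of the bond angles around N3 goes from about 355° in the chair to 358° at the transition state and to about 355° in the twist-boat. N7-C6 turns as well on the way. The twist about N7-C6 (zero when flat) is about 15° at the saddle point. The opposite chair lies beyond this step and was not computed.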